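Let us start with what the drawing of `C[C:3](C)=[N+:8](C#N)[O-:4]` tells us. C3 carries two methyl groups and is drawn with a double bond to N8. N8 bears a formal positive charge, a cyano group, and O4, which bears the formal negative charge. C3 and O4 are both attached to N8, yet they have no bond to each other.

Now the product, `C[C:3]1(C)[O:4][N:8]1C#N`. Here O4 is bonded to C3, and the formal charges are gone. The methyl groups still sit on C3 and the cyano group still sits on N8. The whole event is `C[C:3](C)=[N+:8](C#N)[O-:4]>>C[C:3]1(C)[O:4][N:8]1C#N`. The bond C3-O4 forms, and C3-N8 drops to a single bond. We see nothing leave and nothing arrive, so this is an isomerisation within one molecule. At the saddle point the reacting atoms C3, O4 and N8 form a ring of three atoms.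

What do we want to know next? How high is the barrier for closing C3-O4? And where does the product minimum lie against the reactant minimum?

Before we write any energy on the board, we fix our convention: what follows is electronic energy at B3LYP-D3(BJ)/def2-SVP in the gas phase wherever nothing else is named, with each barrier counted from the minimum at the reactant end of the path. The saddle point and the minima on both sides were optimised at B3LYP-D3(BJ)/def2-SVP, and the other levels are single points on those structures.

For the climb to the saddle point the calculation finds a 41.3 kcal/mol barrier in electronic energy above the minimum at the reactant end of the path at B3LYP-D3(BJ)/def2-SVP in the gas phase. Between the two ends of the path we then have a reaction energy of 1.7 kcal/mol in electronic energy between the minima at the two ends of the path at B3LYP-D3(BJ)/def2-SVP in the gas phase.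

Now we move along our list of single points. What do we get on the same structures? The next entry on our board is a 41.3 kcal/mol barrier in electronic energy above the minimum at the reactant end of the path at B3LYP/def2-SVP//B3LYP-D3(BJ)/def2-SVP in the gas phase. Stated as a shift, at B3LYP-D3(BJ)/def2-SVP, in electronic energy, the D3(BJ) dispersion term moves the barrier, counted from the minimum at the reactant end of the path, by 0.0 kcal/mol, which counts as about the same. For the two ends we get a reaction energy of 1.3 kcal/mol in electronic energy between the minima at the two ends of the path at B3LYP/def2-SVP//B3LYP-D3(BJ)/def2-SVP in the gas phase.

One entry is still open on the board. How does the barrier come out there? The single points yield a 41.7 kcal/mol barrier in electronic energy above the minimum at the reactant end of the path at M06-2X/def2-TZVP//B3LYP-D3(BJ)/def2-SVP in the gas phase. Stated again as a shift, going from B3LYP-D3(BJ)/def2-SVP to M06-2X/def2-TZVP//B3LYP-D3(BJ)/def2-SVP, in electronic energy in the gas phase, moves the barrier, counted from the minimum at the reactant end of the path, by 0.4 kcal/mol, which counts as about the same. And the product side? For the isomerisation as a whole the computed value is a reaction energy of -5.1 kcal/mol in electronic energy between the minima at the two ends of the path at M06-2X/def2-TZVP//B3LYP-D3(BJ)/def2-SVP in the gas phase.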